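Start with what you can read off the drawing, `C[O:4][CH2:7][NH:1][C:9]#N>>[NH:1]=[CH2:7].C[O:4][C:9]#N`. The reactant is one open chain: a methyl group sits on O4, O4 is bonded to C7, a methylene carbon, and C7 is bonded to N1, which carries one hydrogen. N1 in turn bears the cyano group through its carbon, C9. A class here gathers steps in which the same bonds change; in this step a carbon-oxygen bond forms, a carbon-nitrogen bond breaks, a carbon-oxygen bond breaks and a carbon-nitrogen single bond becomes a double bond; its fellow members are steps that start from one molecule, from two public data sets, recomputed here. The class takes in which changing bonds share an atom and leaves out all else in a structure; in size the members go up to 10 non-hydrogen atoms.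

Which atoms are you watching, then? Four of them: O4, C7, N1 and C9. C7 holds O4 on one side and N1 on the other, and N1 holds C9, so O4 and C9 start out with two atoms between them. What has to happen to the chain? C7-O4 breaks and N1-C9 breaks, so the one molecule comes apart into two. At the saddle point the reacting atoms form a ring of four atoms. And what is new in the products? You get methanimine, where C7-N1 rises to a double bond, leaving C7 with two hydrogens and N1 with one. You also get methyl cyanate, where the new bond O4-C9 puts the cyano group on the oxygen that carries the methyl group.

One level throughout, B3LYP-D3(BJ)/def2-SVP, gas phase, geometries and harmonic frequencies included; in this class one molecule passes through the saddle point; each barrier is taken from the minimum at the reactant end of the path. Zero-point energy is what a molecule's vibrations keep at absolute zero; a barrier takes in its change from starting point to saddle point. A correction of -2.7 kcal/mol leads from this step's barrier of 74.8 kcal/mol in electronic energy to 72.1 kcal/mol with zero-point energy. Among 134 steps of this class the correction runs from -4.0 kcal/mol to -2.3 kcal/mol in four cases of five, with -3.2 kcal/mol as its median; the step told here lies inside that range. An estimate for a further step of the class: its electronic barrier with 3.2 kcal/mol taken off, give or take 0.9 kcal/mol; at least four counted steps in five bear that out. 74.8 kcal/mol less 3.2 kcal/mol leaves 71.6 kcal/mol; computed: 72.1 kcal/mol; the gap, 0.5 kcal/mol, lies inside the margin.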